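How high is the barrier in `C=[C:2](C)[CH2:8]O.C[NH:7][OH:3]>>O[CH3:8].C=[C:2](C)[N@@H+:7](C)[O-:3]`, and what does its transition state look like?

At first sight the forecaster thought of a group exchange at a vinylic carbon. Let us lay out what is drawn. Partner A is `C[NH:7][OH:3]`, which bears O3, H3 and N7, and partner B is `C=[C:2](C)[CH2:8]O`, which bears C2 and C8. C2 is the alkene carbon, and it carries a methyl group and the hydroxymethyl carbon C8. Two bonds form, N7-C2 and C8-H3, and two break, C8-C2 and O3-H3. C8 leaves as part of methanol. N7 ends up bonded to C2, to its methyl group, to a hydrogen and to O3, with a formal plus charge on N7 and a formal minus charge on O3.

The forecaster reasoned that nothing here would be easy. It reasoned that C8-C2 was a strong sigma bond to a trigonal carbon with no leaving-group character. The forecaster expected carbanion-like charge to build up on C8 before the proton from O3 arrived. The hydroxyl oxygen next to C8 should give that charge only modest help, and the methyl and methylene groups on C2 should offer small donation at best. The forecaster guessed a figure for the barrier from all of this. The forecaster argued that the product would carry separated charges with no solvent to support them. It concluded that the step should be strongly uphill and that the transition state should resemble the products and be clearly late. C8-C2 should already be long there, and C8-H3 should already be well on its way to a normal carbon-hydrogen distance. The forecaster guessed a length for each of these two bonds.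

Now to the calculation. For everything that comes next, energies are given in electronic energy at ωB97M-V/def2-TZVP//B3LYP-D3(BJ)/def2-SVP in the gas phase, unless something else is named, and a barrier is counted from the complex of the two partners. The first question was the height of the climb. Keeping the structures of the saddle point and of the minima on both sides as B3LYP-D3(BJ)/def2-SVP gave them, the barrier in electronic energy above the complex of the two partners in the gas phase is 86.4 kcal/mol at B3LYP-D3(BJ)/def2-SVP, 86.4 kcal/mol at M06-2X/def2-TZVP and 87.7 kcal/mol at ωB97M-V/def2-TZVP. The blind forecast of 68.0 kcal/mol for the barrier in electronic energy above the complex of the two partners at ωB97M-V/def2-TZVP//B3LYP-D3(BJ)/def2-SVP in the gas phase came out 19.7 kcal/mol too low. The end of the path comes next, with a reaction energy of 28.0 kcal/mol in electronic energy between the minima at the two ends of the path at ωB97M-V/def2-TZVP//B3LYP-D3(BJ)/def2-SVP in the gas phase.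

Which partner pays for reaching the saddle point? The electronic distortion energy of partner A at B3LYP-D3(BJ)/def2-SVP in the gas phase, 4.9 kcal/mol, is smaller than that of partner B, 109.9 kcal/mol. The two partners also meet with an electronic interaction energy of -38.9 kcal/mol between the two distorted partners at the transition state at B3LYP-D3(BJ)/def2-SVP in the gas phase. And the frontier orbitals? The gap from the HOMO of partner A to the LUMO of partner B at B3LYP-D3(BJ)/def2-SVP, 7.0 eV, is smaller than the gap from the HOMO of partner B to the LUMO of partner A at B3LYP-D3(BJ)/def2-SVP, 8.2 eV.

Turn now to the geometry, one bond at a time. For the bond that breaks, the optimised structure has a C8-C2 distance of 1.50 Å at the reactant end of the path and a C8-C2 distance of 2.32 Å at the transition state. The forecast of 2.20 Å for C8-C2 came out 0.12 Å too short, which counts as a hit. On the new bond to hydrogen, the computed path has a C8-H3 distance of 1.10 Å at the product end of the path and a C8-H3 distance of 1.79 Å at the transition state. The forecast of 1.40 Å for C8-H3 came out 0.39 Å too short. The bond from nitrogen to carbon comes with an N7-C2 distance of 1.51 Å at the product end of the path and an N7-C2 distance of 1.53 Å at the transition state. The hydroxyl bond of partner A carries an O3-H3 distance of 0.98 Å at the reactant end of the path and an O3-H3 distance of 1.02 Å at the transition state.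

One convention comes first for the rest: charges are IAO charges and bond orders are Wiberg bond orders in the IAO basis, at B3LYP-D3(BJ)/def2-SVP. The next question is how far each bond has come. Start with the shape of the path. The path runs in two stages through a single transition state, with no minimum between them. Along the path C8-C2 lags behind N7-C2, and along the path C8-H3 lags behind C8-C2. Along the path C8-H3 and O3-H3 change together. The saddle point itself has N7-C2 with a bond order of 0.85 at the transition state and C8-C2 with a bond order of 0.29. Its two bonds to H3 have C8-H3 with a bond order of 0.13 and O3-H3 with a bond order of 0.70. Nitrogen carries -0.24 e on N7 at the reactant end of the path and 0.12 e on N7 at the transition state. Bond by bond, N7-C2 has covered 95% of the way to its product bond order, and C8-C2 has covered 71% of the way to its product bond order. On the hydrogen side, C8-H3 has covered 14% of the way to its product bond order, and O3-H3 has covered 11% of the way to its product bond order. Across the set, the four forming and breaking bonds have made 48% of their change in bond order on average, and the calculation also reports a synchronicity of 0.51 at the transition state. The blind forecast that the transition state would be late does not hold: this is a central transition state.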